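Start from the drawing of `CO[C:6]1(OC)[O:2][O:7][O:3][CH2:8]1`. It is a five-membered ring: C6, O2, O7, O3, C8, and back to C6. C6 carries two methoxy groups besides its ring neighbours O2 and C8. C8 is a plain methylene group, joined to O3 and C6. Three oxygens sit in a row, O2 to O7 to O3.

For the ring to fall apart into `[O+:3]([O-:7])=[CH2:8]` and `CO[C:6](OC)=[O:2]`, C8-C6 breaks and O7-O2 breaks. On the drawn products, C8-O3 rises to a double bond and O2-C6 rises to a double bond. One fragment keeps O3, O7 and C8. The other keeps C6, O2 and both methoxy groups.

What would one expect from the structures alone? The forecaster reasoned that the new carbonyl on C6 should be stabilised by donation from both methoxy oxygens, so that the fragmentation should cost less than with plain substituents. It thought that the oxygens already attached to C6 in the ring would offset part of that gain. The forecaster judged the small fragment to be a high-energy species that nothing on C8 could stabilise, so the step was expected to be clearly endothermic. It pictured a late saddle point, and it reasoned that the barrier should equal the reaction energy plus a further amount for the reverse addition.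

Convention for these notes: energies are given in electronic energy at ωB97M-V/def2-TZVP//B3LYP-D3(BJ)/def2-SVP in the gas phase, unless something else is named, and a barrier is counted from the reactant at its lowest located minimum. For the saddle point the calculation finds a barrier in electronic energy above the reactant at its lowest located minimum at ωB97M-V/def2-TZVP//B3LYP-D3(BJ)/def2-SVP in the gas phase that comes to 24.6 kcal/mol. On the height of the step, the blind forecast of 40.0 kcal/mol for the barrier in electronic energy above the reactant at its lowest located minimum at ωB97M-V/def2-TZVP//B3LYP-D3(BJ)/def2-SVP in the gas phase came out 15.4 kcal/mol too high. The blind forecast of 30.0 kcal/mol for the reaction energy in electronic energy between the separate, relaxed molecules of the two sides at ωB97M-V/def2-TZVP//B3LYP-D3(BJ)/def2-SVP in the gas phase came out 47.3 kcal/mol too high.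

Now the same saddle point quoted in other kinds of energy. With the vibrational ground level included, going from electronic energy to electronic energy with zero-point energy at B3LYP-D3(BJ)/def2-SVP in the gas phase lowers the barrier, counted from the reactant at its lowest located minimum, by 1.4 kcal/mol. The enthalpy of activation is the enthalpy difference between saddle point and reactant, meaning electronic energy plus zero-point and thermal terms. Here going from electronic energy to enthalpy at B3LYP-D3(BJ)/def2-SVP in the gas phase lowers the barrier, counted from the reactant at its lowest located minimum, by 1.5 kcal/mol. The next quantity along is a barrier in free energy (harmonic, 1 atm) above the reactant at its lowest located minimum at ωB97M-V/def2-TZVP//B3LYP-D3(BJ)/def2-SVP in the gas phase that comes to 23.2 kcal/mol. Treating the low modes after Grimme leaves a barrier in free energy (low modes after Grimme, 1 atm) above the reactant at its lowest located minimum at ωB97M-V/def2-TZVP//B3LYP-D3(BJ)/def2-SVP in the gas phase that comes to 23.1 kcal/mol. Changing the standard state as well, I note a barrier in free energy (low modes after Grimme, 1 M) above the reactant at its lowest located minimum at ωB97M-V/def2-TZVP//B3LYP-D3(BJ)/def2-SVP in the gas phase that comes to 23.1 kcal/mol. ωB97M-V/def2-TZVP puts the barriers of this class too high, and here B3LYP-D3(BJ)/def2-SVP happens to be the better guide: in the gas phase it gives this step an electronic barrier of 14.5 kcal/mol above the reactant at its lowest located minimum.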